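Which bonds have to be made and which broken in `[cH:1]1[cH:8][n:11][n:4][cH:6][n:3]1.O=C(C(F)(F)F)[CH:10]=[CH2:7]>>O=C(C(F)(F)F)[C@@H:10]1[C@H:6]2[N:4]=[N:11][C@H:8]([CH:1]=[N:3]2)[CH2:7]1`? As drawn, from left to right, this step is a Diels-Alder reaction of an azine with an alkene. C8-C7 and C6-C10 are the two bonds to be made, and no bond has to be broken outright. The azine `[cH:1]1[cH:8][n:11][n:4][cH:6][n:3]1` is a six-membered ring of three carbons and three nitrogens, read round as C1, C8, N11, N4, C6, N3, and each of its carbons bears one hydrogen. Of the reacting ring atoms, C6 has two nitrogen neighbours, N3 and N4, whereas C8 has one nitrogen neighbour, N11, and one carbon neighbour, C1. The alkene `[CH2:7]=[CH:10]C(=O)C(F)(F)F` is a ketone: C7 is its methylene end, while C10 bears one hydrogen and the carbonyl group, whose carbon also holds the trifluoromethyl group. The product `O=C([C@H:10]1[CH2:7][C@H:8]2[CH:1]=[N:3][C@@H:6]1[N:4]=[N:11]2)C(F)(F)F` is a single bicyclic ketone in which C6 and C8 are the bridgehead carbons, linked by three two-atom bridges: N4 and N11, N3 and C1, C10 and C7. C7-C10 drops to a single bond, as do C8-N11, N4-C6, C1-C8 and C6-N3. N11-N4 rises to a double bond, and so does C1-N3. C6, C8 and C10 are stereocentres as drawn, each with one hydrogen. By reaction energy is meant the difference between the separate, relaxed molecules of the two sides; both levels are run on one set of geometries, from B3LYP-D3(BJ)/def2-SVP; the energies are electronic, in the gas phase. The reaction energy of this step is -14.7 kcal/mol at B3LYP-D3(BJ)/def2-SVP, -8.2 kcal/mol at B3LYP-D3(BJ)/def2-TZVP, a shift of +6.5 kcal/mol. Among the 586 steps counted for this class, shifts run from +5.1 kcal/mol to +7.5 kcal/mol in eight cases of ten, with a median of +6.0 kcal/mol; among those counted, this step lies inside that span. For a further step of this class, add 6.0 kcal/mol to the value at B3LYP-D3(BJ)/def2-SVP, and the result estimates that step's reaction energy at B3LYP-D3(BJ)/def2-TZVP, usually to within 1.5 kcal/mol, that span's farthest reach from its median; what the margin covers is the shift's spread among the counted steps, not the error of either level. For this step the rule yields -14.7 kcal/mol plus 6.0 kcal/mol, that is -8.7 kcal/mol; the value computed at B3LYP-D3(BJ)/def2-TZVP is -8.2 kcal/mol, 0.5 kcal/mol away, inside the margin.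

How often such an estimate holds was counted on some computed cases of the class; for further cases it may hold less often.

B3LYP-D3(BJ)/def2-TZVP puts this step's reaction energy too high: on the same geometries ωB97M-V/def2-TZVP gives -17.7 kcal/mol.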